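`Br[C:1]1=[CH:2][C:9](=[O:8])[C:5](=[O:6])[O:7]1`

Two carbonyl groups sit on the bonded ring atoms C5 and C9, and a bromine sits on C1, the ring carbon joined to O7: `Br[C:1]1=[CH:2][C:9](=[O:8])[C:5](=[O:6])[O:7]1>>Br[C:1]([CH:2]=[C:9]=[O:8])=[O:7].[C-:5]#[O+:6]`. The step drawn here, read from left to right, is a loss of carbon monoxide from a furan-2,3-dione to an alpha-oxoketene. What do you have on the left? One molecule, `[O:8]=[C:9]1[CH:2]=[C:1](Br)[O:7][C:5]1=[O:6]`, with a five-membered ring. In that ring O7 links C1 to C5, and C1 is doubly bonded to C2, which carries a hydrogen. And on the right? Two molecules. One is `[C-:5]#[O+:6]`, made of C5 and O6, drawn with a triple bond and formal charges on both atoms. The other is the open chain `[O:8]=[C:9]=[CH:2][C:1](=[O:7])Br`, where C1 holds the bromine and O7, and C9 closes the chain with O8. Which bonds are gone? O7-C5 breaks, and C5-C9 breaks. Which are new? No new pair of atoms is joined. O7-C1 rises to a double bond, C9-C2 rises to a double bond, and C2-C1 drops to a single bond. The geometries come from B3LYP-D3(BJ)/def2-SVP and stay the same at both levels; all energies are electronic energies in the gas phase; reaction energies are differences between the separate, relaxed molecules of the two sides. This step's reaction energy reads 4.0 kcal/mol at B3LYP/def2-SVP and 6.6 kcal/mol at B3LYP-D3(BJ)/def2-SVP, a shift of +2.6 kcal/mol. Within the class, over 350 counted steps, the median shift is +3.0 kcal/mol, with eight of ten between +2.6 kcal/mol and +3.2 kcal/mol; this step is among those counted and lies at the lower end of that span. Given a further step of the class, the reaction energy at B3LYP-D3(BJ)/def2-SVP is estimated as the one at B3LYP/def2-SVP plus 3.0 kcal/mol, allowing 0.4 kcal/mol, that span's farthest reach from its median; such a margin covers the move from one level to the other and says nothing of the error left at the second. Worked on this step, 4.0 kcal/mol plus 3.0 kcal/mol makes 7.0 kcal/mol, against 6.6 kcal/mol at B3LYP-D3(BJ)/def2-SVP, 0.4 kcal/mol away, inside the margin.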